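The bonds to be made in `C/[N+:6]([CH2-:5])=[CH:3]\C#N.N#C[C:4]#[CH:7]>>C[N:6]1[CH2:5][CH:7]=[C:4](C#N)[C@H:3]1C#N` are C3-C4 and C5-C7. C4-C7 is drawn triple on the left and double on the right. The step drawn here, read from left to right, is a 1,3-dipolar cycloaddition of an azomethine ylide to an alkyne.

The ylide is `C/[N+:6]([CH2-:5])=[CH:3]\C#N`. The atoms of its dipole are C3, N6 and C5: N6 carries the formal positive charge and a methyl group, C5 is a methylene end with the formal negative charge, and C3 carries one hydrogen and a cyano group and is joined to N6 by a double bond. The alkyne is `N#C[C:4]#[CH:7]`. It bears no formal charge; C4 carries a cyano group, and C7 is the terminal carbon, with one hydrogen.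

Each end of the dipole meets one end of the alkyne. C3 bonds to C4, so the two carbons that carry cyano groups become neighbours. C5 bonds to C7, so the methylene end joins the carbon that carries the hydrogen. The product is `C[N:6]1[CH2:5][CH:7]=[C:4](C#N)[C@H:3]1C#N`, a five-membered ring of N6, C5, C7, C4 and C3, with no formal charge on any atom. In it C3-C4 and C5-C7 are single bonds, C4-C7 is the one carbon-carbon double bond of the ring, C3 is a stereocentre, and N6 has three single bonds, to C3, to C5 and to its methyl group. C5-N6 is drawn as a single bond on both sides of the arrow. All atoms of the two reactants end up in the one product.

At the reacting carbons the drawing therefore bears the following groups: a cyano group and a hydrogen on C3, a cyano group on C4, a hydrogen on C7, and two hydrogens on C5. The methyl group stands on N6, the atom next to both C3 and C5.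

A bond's progress is the share made of its change in Wiberg bond order from end to end of the path; the energies, electronic, in the gas phase, at B3LYP-D3(BJ)/def2-SVP, count from the complex of the two partners. The step has a barrier of 1.3 kcal/mol and a reaction energy of -63.5 kcal/mol. The saddle point has C3-C4 at 2.71 Å (bond order 0.12) and C5-C7 at 2.39 Å (bond order 0.23). At the saddle point the two forming bonds have come 14% of their way on the mean; its class, 123 steps computed alike, has a median of 21%, with eight of ten from 15% to 23%: this step lies at the lower edge of that span, within a point of its end. Of these steps the half with a reaction energy of -67.2 kcal/mol or under has its saddle points at a median of 19%, the other half at 22%: in this class the bonds have come less far at the saddle points of the more downhill steps; this step is of the less downhill half. Three classes computed alike, in the order of their median reaction energies, each with that median and with the median of how far the bonds have come at its saddle points: this step's class, 123 steps: -67.2 kcal/mol, 21%; a six-electron ring closure of a dienylketene to a cyclohexa-2,4-dienone, 94 steps: -28.2 kcal/mol, 28%; a [1,5]-sigmatropic shift of a silyl group around a cyclopentadiene ring, 152 steps: +1.4 kcal/mol, 51%. Eight of ten or more of the steps of this step's class keep within 6 points of its median; allow for as much on a next step of the class; less far the more downhill that next step is.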